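`CO[CH:6]=[C:2]=O.C[C:7](C)=[C:4]=O>>CO[CH:6]1[C:2](=O)[C:7](C)(C)[C:4]1=O`

`O=[C:2]=[CH2:6].C[C:7](C)=[C:4]=O>>C[C:7]1(C)[C:2](=O)[CH2:6][C:4]1=O`

The two reactions shown share their class: either one, taken from left to right as drawn, is a [2+2] cycloaddition of two ketenes to a cyclobutane-1,3-dione.

The single change between the two structures is on C6: the methoxy member carries a methoxy group there beside one hydrogen, and the hydrogen member carries a second hydrogen in place of that group. On the left-hand side of each reaction stand two separate ketenes. In one, C6 is doubly bonded to C2. In the other, C7, which bears two methyl groups, is doubly bonded to C4. On the right-hand side of each reaction stands one molecule, a four-membered ring that runs from C6 to C2, on to C7 and C4, and back to C6, with a carbonyl group at C2 and another at C4. The right-hand side has two bonds that the left-hand side lacks: C6-C4 forms and C2-C7 forms. C6-C2 drops to a single bond, and C7-C4 drops to a single bond. The changed group sits on C6 on both sides of the reaction, directly on an atom whose bonds change: C6 is an end of the new bond C6-C4 and of the former double bond C6-C2.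

For both members the reaction energy is taken between the separate, relaxed molecules of the two sides, right-hand side less left-hand side; structures are not part of the comparison: reactants and products are the gas-phase ones in both media; what is compared throughout is the electronic reaction energy at B3LYP-D3(BJ)/def2-SVP; a difference of 1.0 kcal/mol or less is too close to call; above that, the lower reaction energy is the more negative or less positive one.

In the gas phase the methoxy member shows a reaction energy of -35.9 kcal/mol, the hydrogen member one of -28.7 kcal/mol: the methoxy member is lower in reaction energy by 7.2 kcal/mol.

In a conductor-like polarizable continuum model of toluene the reaction energy of the methoxy member is -37.3 kcal/mol and that of the hydrogen member -30.1 kcal/mol; the two differ by 7.2 kcal/mol, with the methoxy member the lower.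

The difference, the hydrogen member's reaction energy less the methoxy member's, is what a formal exchange would cost or give: the hydrogen member's reaction forwards together with the methoxy member's backwards.

The methoxy member's reaction energy shifts by -1.4 kcal/mol between the gas phase and the conductor-like model of toluene; the hydrogen member's shifts by -1.4 kcal/mol: the difference stays at +7.2 kcal/mol, the same to the tenth.

In this class, where 31 pairs of 32 reactions are counted, the median sizes are 1.3 kcal/mol for the shift of a reaction energy and 0.1 kcal/mol for the change of a difference; in eight pairs out of ten the change stays at 0.2 kcal/mol or less; ranking is possible in the gas phase for 25 pairs: in the conductor-like model of toluene the ranking comes out the same in 24, opposite in none, too close to call in 1; this pair was itself counted for the class.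

For one more pair from the class, carry the difference in the gas phase over unchanged; eight times out of ten the difference in the conductor-like model of toluene lies within 0.2 kcal/mol of that; the ranking is kept in 24 of 25 ranked pairs; one reaction energy alone shifts by 1.3 kcal/mol in the median, at least double the 0.1 kcal/mol of a difference; the 0.2 kcal/mol reflects how the differences scatter, not how accurate the continuum model is.

In this pair the difference is the same to the tenth at both settings, within the rule's 0.2 kcal/mol; the ranking is the same both times: the methoxy member lies lower in the gas phase and in the conductor-like model of toluene.

How often such an estimate holds was counted on some computed cases of the class; for further cases it may hold less often.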